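In `[CH:8]#[N+:3][NH-:5].O=C1C=CC(=O)N1C[CH:6]=[CH2:7]>>O=C1C=CC(=O)N1C[C@H:6]1[NH:5][N:3]=[CH:8][CH2:7]1`, the bonds to be made are C8-C7 and N5-C6.

As drawn, from left to right, this step is a 1,3-dipolar cycloaddition of a nitrile imine to an alkene.

What are the two molecules on the left? One is the nitrile imine, a chain of three heavy atoms: C8 carries one hydrogen and a triple bond to N3, N3 bears the formal positive charge, and N5 carries one hydrogen and the formal negative charge. The other is the alkene. C7 is its methylene end, and C6 carries one hydrogen and a methylene group that links it to the nitrogen of an imide, a ring of five atoms with two carbonyl groups and a carbon-carbon double bond.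

What stands on the right? One neutral molecule with a new ring of five atoms, running C6, N5, N3, C8, C7. C6 is the one stereocentre of that ring, drawn with a defined configuration.

What becomes of the bonds already present? Two bonds form, and the drawing has no bond that breaks outright. C7-C6 drops to a single bond. C8-N3, a triple bond on the left, is a double bond on the right. The formal charges on N3 and N5 are gone.

The energies are electronic, in the gas phase; reaction energies are differences between the separate, relaxed molecules of the two sides; the geometries come from B3LYP-D3(BJ)/def2-SVP and stay the same at both levels. This step's reaction energy is -68.3 kcal/mol at B3LYP-D3(BJ)/def2-SVP and -72.1 kcal/mol at ωB97M-V/def2-TZVP; that is a shift of -3.8 kcal/mol. Over 323 counted steps of this class, the shift has a median of -5.1 kcal/mol, eight of ten from -6.4 kcal/mol to -2.9 kcal/mol; this step is among those counted and lies inside that span. For a further step in this class, the estimate of the reaction energy at ωB97M-V/def2-TZVP is the value at B3LYP-D3(BJ)/def2-SVP less 5.1 kcal/mol, give or take 2.2 kcal/mol, that span's farthest reach from its median; the margin tells how well the one level can stand in for the other in this class, not how accurate either is. On this step: -68.3 kcal/mol less 5.1 kcal/mol gives -73.4 kcal/mol, against -72.1 kcal/mol at ωB97M-V/def2-TZVP; 1.3 kcal/mol apart, inside the margin.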